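`N[C:3](N)=[CH:1]C[O:9][C:4](=O)O`

Two amino groups sit on C3, and C3 is joined by a double bond to C1. C1 carries one hydrogen and a methylene group, and that methylene group is bonded to O9. O9 in turn is bonded to C4, which also bears a doubly bonded oxygen and a hydroxyl group. No atom bears a formal charge on either side of the step, which as drawn is `N[C:3](N)=[CH:1]C[O:9][C:4](=O)O>>N[C:3](N)([C:4](=O)O)[C@H:1]1C[O:9]1`.

Which bonds have to change to get from one side to the other? C4-C3 forms, C1-O9 forms and C4-O9 breaks, while C3-C1 drops to a single bond. On the right, C3 holds the two amino groups, C1 and the carboxyl group around C4. A ring of three atoms has closed there from C1, O9 and the methylene carbon. In the transition state the reacting atoms form a ring of four atoms.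

What might one look for in such a step, with the structures alone in hand? The forecaster reasoned that the two amino groups would push electron density into the double bond. It expected C1 to become the electron-rich end and C3 the end that could bear positive character. The forecaster thought O9 would begin to bond to C1 first while C4-O9 loosened. It reasoned that C4 would by then be a loosely held carboxyl fragment. It expected C4 to collapse onto C3 only afterwards, and that C4-C3 would form behind the transition state. The path should then run in two stages. The forecaster judged that the transition state should sit midway along the path. It argued that the barrier should carry the cost of a cyclic array, of charge separation in the gas phase and of breaking a strong carbon-oxygen bond with no outside help.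

Now to the calculation. Barriers are counted from the minimum at the reactant end of the path; unless something else is named they are given in electronic energy, in the gas phase, at B3LYP-D3(BJ)/def2-SVP. The bond orders are of Wiberg's kind, in the IAO basis and the charges are IAO charges.

Which atoms should the eye stay on along the path? C4 stands in two of the bonds that change: it has O9 as its partner on the left of the arrow and C3 on the right. O9 has C4 on the left and C1 on the right. In the calculation, at 4% of the stretch of the path in which the bonds change the electronic energy at B3LYP-D3(BJ)/def2-SVP in the gas phase is 38.2 kcal/mol above the minimum at the reactant end of the path, with C4-C3 at 2.36 Å (bond order 0.04), C1-O9 at 2.19 Å (0.02), C4-O9 at 1.40 Å (0.98).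

Where along the path does the crest stand? The transition state lies at 52% of the stretch of the path in which the bonds change. The blind forecast that the transition state would be central holds: judged by how far the bond changes have come, the transition state is central.

Do the bonds change together or one after the other? Take the new bond at C3 and the bond that breaks at C4 as a pair. C4-C3 is half changed at 46% of the stretch of the path in which the bonds change, and C4-O9 is half changed at 46% of that stretch. Then comes the bond that closes the ring of three atoms: C1-O9 is half changed at 56% of that stretch. C4-C3 is further along than C1-O9 at the transition state. As to the sequence of the two new bonds, the blind forecast that C1-O9 would change before C4-C3 along the path has the numbers leaning against it: they put C4-C3 ahead, though not by enough on every measure for a firm call. The forecast that the path would run in two stages does not hold: the path runs in one stage.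

What is the price of passing this ring of four atoms? The climb comes out as a barrier of 92.5 kcal/mol in electronic energy above the minimum at the reactant end of the path at B3LYP-D3(BJ)/def2-SVP in the gas phase. Beside it stands a barrier of 90.6 kcal/mol in electronic energy above the minimum at the reactant end of the path at ωB97M-V/def2-TZVP//B3LYP-D3(BJ)/def2-SVP in the gas phase. For the height itself, the blind forecast of 52.0 kcal/mol for the barrier in electronic energy above the minimum at the reactant end of the path at B3LYP-D3(BJ)/def2-SVP in the gas phase lies 40.5 kcal/mol under the calculated value.

What do the three bonds look like around the crest? The calculation has this: at 51% of the stretch of the path in which the bonds change the electronic energy at B3LYP-D3(BJ)/def2-SVP in the gas phase is 92.4 kcal/mol above the minimum at the reactant end of the path, with C4-C3 at 1.82 Å (bond order 0.53), C1-O9 at 1.93 Å (0.36), C4-O9 at 1.73 Å (0.52). The point at 51% of that stretch is not the path's end: its energy stands 58.3 kcal/mol above the minimum at the product end of the path. The step carries a reaction energy in electronic energy between the minima at the two ends of the path at B3LYP-D3(BJ)/def2-SVP in the gas phase that comes to 34.1 kcal/mol.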